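Look at what has to be made and broken in `O=[C:9]=[C:3](F)F.CC[C:7]#[C:4]C(F)F>>CC[C:7]1=[C:4](C(F)F)[C:9](=O)[C:3]1(F)F`: C3-C7 forms and C9-C4 forms. Now read the atoms. C9 carries the oxygen and C3 the two fluorines, while C7 carries the ethyl group and C4 the difluoromethyl group. What is broken outright? No bond is lost altogether: C3-C9 drops to a single bond, and C4-C7, triple on the left, is drawn double on the right. Walk round the ring on the right and you count four atoms: C3, C7, C4 and C9. The step drawn here, read from left to right, is a [2+2] cycloaddition of a ketene with an alkyne to a cyclobutenone.

Where was the geometry found? The saddle point and the minima on both sides were optimised at B3LYP-D3(BJ)/def2-SVP in the gas phase, and every other level you meet here is a single point on those geometries. Two questions are open. How high is the saddle point above the complex of the two partners? And how far does that number differ from level to level?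

Unless something else is named, barriers are counted from the complex of the two partners and given in electronic energy, in the gas phase, at B3LYP-D3(BJ)/def2-SVP. Start at the geometry's own level, where the calculation finds a barrier of 7.5 kcal/mol at B3LYP-D3(BJ)/def2-SVP in the gas phase, in electronic energy, above the complex of the two partners. For the step itself you read a reaction energy of -68.6 kcal/mol at B3LYP-D3(BJ)/def2-SVP in the gas phase, in electronic energy, between the minima at the two ends of the path.

What do you get when only the basis set is swapped? This single point returns a barrier of 5.8 kcal/mol at B3LYP-D3(BJ)/6-31G(d)//B3LYP-D3(BJ)/def2-SVP in the gas phase, in electronic energy, above the complex of the two partners. Beside it stands a reaction energy of -70.3 kcal/mol at B3LYP-D3(BJ)/6-31G(d)//B3LYP-D3(BJ)/def2-SVP in the gas phase, in electronic energy, between the minima at the two ends of the path. And the shift? Set against B3LYP-D3(BJ)/def2-SVP, B3LYP-D3(BJ)/6-31G(d)//B3LYP-D3(BJ)/def2-SVP lowers the barrier, counted from the complex of the two partners, by 1.7 kcal/mol; both barriers are in electronic energy in the gas phase.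

Now take a second functional, with one basis set and then the other. What comes out with the first of them? Here you read a barrier of 9.2 kcal/mol at M06-2X/6-311+G(d,p)//B3LYP-D3(BJ)/def2-SVP in the gas phase, in electronic energy, above the complex of the two partners. The step itself carries a reaction energy of -67.6 kcal/mol at M06-2X/6-311+G(d,p)//B3LYP-D3(BJ)/def2-SVP in the gas phase, in electronic energy, between the minima at the two ends of the path. Set against B3LYP-D3(BJ)/def2-SVP, M06-2X/6-311+G(d,p)//B3LYP-D3(BJ)/def2-SVP raises the barrier, counted from the complex of the two partners, by 1.7 kcal/mol; both barriers are in electronic energy in the gas phase. And with the other basis set? This single point returns a barrier of 9.6 kcal/mol at M06-2X/def2-TZVP//B3LYP-D3(BJ)/def2-SVP in the gas phase, in electronic energy, above the complex of the two partners. Beside it stands a reaction energy of -66.2 kcal/mol at M06-2X/def2-TZVP//B3LYP-D3(BJ)/def2-SVP in the gas phase, in electronic energy, between the minima at the two ends of the path. Set against B3LYP-D3(BJ)/def2-SVP, M06-2X/def2-TZVP//B3LYP-D3(BJ)/def2-SVP raises the barrier, counted from the complex of the two partners, by 2.1 kcal/mol; both barriers are in electronic energy in the gas phase.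

One more functional remains, and you take it the same way, basis set by basis set. What does its first single point return? You read a barrier of 9.4 kcal/mol at ωB97X-D/6-311+G(d,p)//B3LYP-D3(BJ)/def2-SVP in the gas phase, in electronic energy, above the complex of the two partners. The step itself carries a reaction energy of -72.6 kcal/mol at ωB97X-D/6-311+G(d,p)//B3LYP-D3(BJ)/def2-SVP in the gas phase, in electronic energy, between the minima at the two ends of the path. Set against B3LYP-D3(BJ)/def2-SVP, ωB97X-D/6-311+G(d,p)//B3LYP-D3(BJ)/def2-SVP raises the barrier, counted from the complex of the two partners, by 1.9 kcal/mol; both barriers are in electronic energy in the gas phase. And the last single point? There you read a barrier of 9.7 kcal/mol at ωB97X-D/def2-TZVP//B3LYP-D3(BJ)/def2-SVP in the gas phase, in electronic energy, above the complex of the two partners. Beside it stands a reaction energy of -71.3 kcal/mol at ωB97X-D/def2-TZVP//B3LYP-D3(BJ)/def2-SVP in the gas phase, in electronic energy, between the minima at the two ends of the path. Set against B3LYP-D3(BJ)/def2-SVP, ωB97X-D/def2-TZVP//B3LYP-D3(BJ)/def2-SVP raises the barrier, counted from the complex of the two partners, by 2.2 kcal/mol; both barriers are in electronic energy in the gas phase.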